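`O=c1o[c:8](C(F)(F)F)[cH:5][cH:10][cH:2]1.CO[C:3]#[C:9]C>>CO[C:3]1=[C:9](C)[C@:8]2(C(F)(F)F)OC(=O)[C@H:2]1[CH:10]=[CH:5]2`

`CO[c:8]1[cH:5][cH:10][cH:2]c(=O)[o:6]1.CO[C:3]#[C:9]C>>CO[C@@:8]12[CH:5]=[CH:10][C@@H:2](C(=O)[O:6]1)[C:3](OC)=[C:9]2C`

Each of the two reactions drawn here, read from left to right, is a Diels-Alder reaction of a 2-pyrone with an alkyne.

The single change between the two structures lies on C8 of the pyrone: the trifluoromethyl member carries a trifluoromethyl group there, and the methoxy member carries a methoxy group. In the first the group is attached to C8 through carbon, in the second through oxygen. Each pyrone is a six-membered ring of five carbons and one oxygen. The carbonyl carbon stands between the ring oxygen and C2, C8 stands on the other side of that oxygen, and C5 and C10 complete the ring. The four carbons C2, C10, C5 and C8 make up the diene, and C2 and C8 are its ends. The partner in both members is one alkyne, with a methoxy group on C3 and a methyl group on C9. Two bonds form, C2-C3 and C8-C9, and none breaks as drawn. C2-C10 and C5-C8 drop to single bonds, C10-C5 rises to a double bond, and C3-C9, triple in the alkyne, is double in the product. The varied group thus stands directly on an atom that gains a bond. Each product is a bridged bicyclic lactone. C2 and C8 are its bridgeheads, joined by C3-C9, by C10-C5, and by the carbonyl carbon with the ring oxygen. In it, C8 is bonded to the ring oxygen, C5, C9 and the varied group.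

Gaps of 1.0 kcal/mol or less are left uncalled; the energies at both levels rest on the geometries optimised at B3LYP-D3(BJ)/def2-SVP; for either member a barrier is the height above the separated molecules; electronic energy and the gas phase apply to every barrier here.

The trifluoromethyl member's barrier stands at 29.3 kcal/mol and the methoxy member's at 30.8 kcal/mol at B3LYP/def2-SVP: the trifluoromethyl member has the lower barrier, by 1.5 kcal/mol.

At B3LYP-D3(BJ)/def2-SVP the calculation gives 18.2 kcal/mol for the trifluoromethyl member and 20.1 kcal/mol for the methoxy member: the two lie 1.9 kcal/mol apart, and the trifluoromethyl member has the lower barrier.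

Between B3LYP/def2-SVP and B3LYP-D3(BJ)/def2-SVP the two barriers move by -11.1 kcal/mol (the trifluoromethyl member) and -10.7 kcal/mol (the methoxy member); the gap, the methoxy member's barrier less the trifluoromethyl member's, goes from +1.5 kcal/mol to +1.9 kcal/mol: a move of 0.4 kcal/mol.

Across 533 counted pairs of 315 reactions in this class, 9.3 kcal/mol is the median size of a barrier's move and 0.9 kcal/mol that of a gap's; eight of ten gaps move by 2.0 kcal/mol or less; 329 of the pairs have a gap that is called at B3LYP/def2-SVP: at B3LYP-D3(BJ)/def2-SVP the order is kept in 238 of these, turned round in 6 and too close to call in 85; this pair is one of those counted.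

Where a further pair of the class comes in, what the gap is at B3LYP/def2-SVP serves as the estimate at B3LYP-D3(BJ)/def2-SVP, and eight of ten stay within 2.0 kcal/mol of that; against a gap's 0.9 kcal/mol, a barrier's own median move is 9.3 kcal/mol: twice as much or more; these numbers leave aside how near either level comes to the truth.

Here the gap moves by 0.4 kcal/mol, which is within the allowance of 2.0 kcal/mol; and the order stands: the lower barrier is the trifluoromethyl member's at B3LYP/def2-SVP and at B3LYP-D3(BJ)/def2-SVP.

How often such an estimate holds was counted on some computed cases of the class; for further cases it may hold less often.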